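Notes on a single step, for later. The forecaster had the two structures, the bonds that change, the level and the medium. It had no number of the calculation, neither an energy nor a length.

Here is the step as drawn: `CO[C@H:4]([CH2:5][CH:9]=[CH2:8])[C:3](F)=[CH2:2]>>CO/[CH:4]=[C:3](/F)[CH2:2][CH2:8][CH:9]=[CH2:5]`.

As drawn, from left to right, this step is a Cope rearrangement.

Reading the labels, the methoxy group sits on C4 and the fluorine on C3. The chain runs C2, C3, C4, C5, C9, C8, with a double bond at each end of it. C5-C4 breaks, and C8-C2 forms between the two chain ends. C3-C2 and C8-C9 drop to single bonds, while C4-C3 and C9-C5 rise to double bonds. In the product, the methoxy group and the fluorine both sit on the new double bond C4-C3, and C9-C5 is the terminal alkene.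

What would someone with only this drawing make of it? The forecaster reasoned that the oxygen on C4 would stabilize the partial positive or radical character at one end of the loosening C5-C4. It expected that bond to break more easily on that account. The forecaster concluded that the barrier would drop below that of the unsubstituted parent diene. The forecaster judged that the new fluorine- and oxygen-bearing double bond would make the step noticeably exergonic. It reasoned that this should pull the transition state toward the reactant side. The forecaster thought the concerted shift of bonds would still keep the transition state central. Both partial bonds should be long at that point. The forecaster argued that the methoxy group would loosen the breaking bond and make the transition state slightly dissociative. It expected the forming C8-C2 to lag a little and to be the longer of the two. From all this the forecaster inferred a figure for the barrier and a length for each bond.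

Now the calculation. Unless the sentence names something else, read every energy as free energy (low modes after Grimme, 1 M) at ωB97M-V/def2-TZVP on geometries from B3LYP-D3(BJ)/def2-SVP in the gas phase and every barrier as measured from the minimum at the reactant end of the path.

How high is the step? The calculation arrives at a barrier that comes to 38.9 kcal/mol in free energy (low modes after Grimme, 1 M) above the minimum at the reactant end of the path at ωB97M-V/def2-TZVP//B3LYP-D3(BJ)/def2-SVP in the gas phase. The blind forecast of 30.0 kcal/mol for the barrier in free energy (low modes after Grimme, 1 M) above the minimum at the reactant end of the path at ωB97M-V/def2-TZVP//B3LYP-D3(BJ)/def2-SVP in the gas phase proved 8.9 kcal/mol too low.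

Next the geometry. For the bond that forms, the optimised transition state has C8-C2 measuring 2.12 Å at the transition state, with C8-C2 measuring 1.55 Å at the product end of the path. The blind forecast of 2.15 Å for C8-C2 at the transition state proved 0.03 Å too long, which counts as a hit.

For the bond that breaks, the path starts with C5-C4 measuring 1.55 Å at the reactant end of the path, and the transition state has C5-C4 measuring 2.11 Å at the transition state. The forecast of 2.05 Å for C5-C4 proved 0.06 Å too short, which counts as a hit.

On to the bonding: charges are IAO charges and bond orders are Wiberg bond orders in the IAO basis, at B3LYP-D3(BJ)/def2-SVP. The computed structure carries a C8-C2 bond order of 0.44 at the transition state and a C5-C4 bond order of 0.44. For the old double bonds it has a C8-C9 bond order of 1.46 and a C3-C2 bond order of 1.43. For the new double bonds it has a C9-C5 bond order of 1.43 and a C4-C3 bond order of 1.32.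

Then the progress of the two main bonds. C8-C2 has covered 45% of the way to its product bond order, and C5-C4 has covered 55% of the way to its product bond order. The two forming and breaking bonds have made 50% of their change in bond order on average. Alongside stands a synchronicity of 0.91 at the transition state. The blind forecast that the transition state would be central holds: this is a central transition state.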